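A: The forecaster thought of the carbonyl carbon of the ring before anything else.

B: Draw it for me.

A: The step as drawn is `COC(=O)[C:5]1=[C:3](F)[CH2:7][C:8](=[O:4])[CH2:2]1>>COC(=O)[C:5]([C:3](F)=[CH2:7])=[CH2:2].[C-:8]#[O+:4]`.

B: And its class?

A: The step drawn here, read from left to right, is a cheletropic loss of carbon monoxide from a cyclic ketone to a diene.

B: What sits where on that ring?

A: C5 carries the ester group and C3 carries the fluorine, and these two atoms share the ring double bond. C7 is the methylene carbon next to C3, C2 is the methylene carbon next to C5, and C8 stands between those two with its oxygen O4.

B: Which bonds change?

A: C7-C8 and C2-C8 break. C7-C3 and C5-C2 each rise to a double bond, C8-O4 rises to a triple bond, and C3-C5 drops to a single bond.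

B: How did the forecaster get from there to a barrier?

A: It reasoned that the fluorine and the ester would stand on the inner atoms of the new diene and would stabilise the growing conjugated system. The forecaster expected that to ease the barrier. Carbon monoxide would be a very stable fragment, and the gain in entropy should ease the free energy barrier further, but breaking two carbon-carbon bonds in one event would stay demanding.

B: What of the two bonds to C8?

A: The forecaster mistakenly reasoned that the ester would carry negative character from C2 better than the fluorinated carbon could, though charge at C2 spreads by resonance to C3, not to C5 or its ester. C2-C8 was therefore expected to stretch further than C7-C8.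

B: Would that pull the two lengths apart?

A: The forecaster argued that both bonds had to loosen together, so it expected them to stretch to similar lengths past a normal bond. It judged that the transition state would be central.

B: Now the calculation. What does the step cost?

A: Energies are given in free energy (low modes after Grimme, 1 atm) at B3LYP-D3(BJ)/def2-TZVP//B3LYP-D3(BJ)/def2-SVP in the gas phase, unless something else is named, and a barrier is counted from the reactant at its lowest located minimum. The overall balance comes to a reaction energy of 9.0 kcal/mol in free energy (low modes after Grimme, 1 atm) between the separate, relaxed molecules of the two sides at B3LYP-D3(BJ)/def2-TZVP//B3LYP-D3(BJ)/def2-SVP in the gas phase. The climb comes out as a 47.4 kcal/mol barrier in free energy (low modes after Grimme, 1 atm) above the reactant at its lowest located minimum at B3LYP-D3(BJ)/def2-TZVP//B3LYP-D3(BJ)/def2-SVP in the gas phase. The blind forecast of 40.0 kcal/mol for the barrier in free energy (low modes after Grimme, 1 atm) above the reactant at its lowest located minimum at B3LYP-D3(BJ)/def2-TZVP//B3LYP-D3(BJ)/def2-SVP in the gas phase lies 7.4 kcal/mol under the calculated value.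

B: And with a continuum around the molecule?

A: Going from the gas phase to the SMD (solvation model based on density) continuum model of acetonitrile at B3LYP-D3(BJ)/def2-SVP, in electronic energy, raises the barrier, counted from the reactant at its lowest located minimum, by 3.7 kcal/mol. Going from the gas phase to the SMD (solvation model based on density) continuum model of toluene at B3LYP-D3(BJ)/def2-SVP, in electronic energy, raises the barrier, counted from the reactant at its lowest located minimum, by 2.9 kcal/mol.

B: Where does C7-C8 stand along the path?

A: The path takes it from C7-C8 at 1.54 Å at the reactant end of the path to C7-C8 at 2.47 Å at the transition state. The forecast of 2.06 Å for C7-C8 is 0.41 Å shorter than the calculated value.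

B: And C2-C8?

A: That bond runs from C2-C8 at 1.53 Å at the reactant end of the path to C2-C8 at 1.90 Å at the transition state. The forecast of 2.18 Å for C2-C8 is 0.28 Å longer than the calculated value. Side by side, C7-C8 at the transition state, 2.47 Å, is longer than C2-C8, 1.90 Å. The guess that C2-C8 would stretch further does not hold, and the two lengths differ by more than the forecaster expected.

B: How far has each bond come?

A: Bond orders are Wiberg bond orders in the IAO basis and charges are IAO charges, at B3LYP-D3(BJ)/def2-SVP. Here the breaking pair shows a bond order of 0.25 for C7-C8 at the transition state and a bond order of 0.54 for C2-C8. Elsewhere in the ring stand a bond order of 1.53 for C7-C3, a bond order of 1.31 for C5-C2 and a bond order of 1.26 for C3-C5. The carbonyl bond stands at a bond order of 2.28 for C8-O4. C7-C8 has covered 74% of the way to its product bond order, and C2-C8 has covered 45% of the way to its product bond order. On average the two breaking bonds stand at 59% of their change in bond order. The step carries a synchronicity of 0.75 at the transition state. Along the path the bonds change in one stage.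

B: And the look of the saddle point as a whole?

A: The blind forecast that the transition state would be central holds: this is a central transition state.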